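What is the barrier of the step `N[C:5](O[CH:3](N)[CH2:6][NH2:4])=[O:1]>>N[C:5]1([OH:1])O[CH:3]1N.[NH:4]=[CH2:6]` in two kinds of calculation, where does it stand in its class, and what allowance does a next step of that class need? In the reactant `[NH2:4][CH2:6][CH:3](N)O[C:5](N)=[O:1]`, C5 is the carbon of a carbamate group: it carries an amino group, the carbonyl oxygen O1 and the oxygen that links it to C3. C3 carries an amino group, one hydrogen and the methylene carbon C6, and C6 carries the amino group of N4, with H4 among the hydrogens on N4. In this step, as in every member of its class, a carbon-carbon bond forms, a hydrogen-oxygen bond forms, a carbon-carbon bond breaks, a hydrogen-nitrogen bond breaks, a carbon-nitrogen single bond becomes a double bond and a carbon-oxygen double bond becomes a single bond; the members are steps that start from one molecule, all from a public data set and recomputed here. Of a structure only the changing bonds, and which of them have an atom in common, decide on membership; 10 non-hydrogen atoms is the largest member's size. Among the named atoms, the carbon-carbon bond that forms is C3-C5 and the one that breaks is C3-C6. H4 passes from N4 to O1: N4-H4 breaks and O1-H4 forms. C6-N4 rises to a double bond and C5-O1 drops to a single bond. At the saddle point the reacting atoms form a ring of six atoms: C3, C5, O1, H4, N4 and C6. The step gives two molecules. One is `N[CH:3]1O[C:5]1(N)[OH:1]`, in which C3-C5 closes a three-membered ring with the oxygen that bridges C3 and C5, and C5 now bears a hydroxy group beside its amino group. The other is `[CH2:6]=[NH:4]`, the imine of C6 and N4. Both barriers are electronic energies in the gas phase, counted from the minimum at the reactant end of the path, on geometries from B3LYP-D3(BJ)/def2-SVP. This step's barrier is 88.6 kcal/mol at M06-2X/def2-TZVP and 89.8 kcal/mol at ωB97M-V/def2-TZVP: it moves by +1.2 kcal/mol. That move has a median of +0.2 kcal/mol in its class (60 steps computed alike) and runs from -0.9 kcal/mol to +2.9 kcal/mol in eight of ten: this step lies inside that span. In the median the class hardly moves, by +0.2 kcal/mol: what matters is the allowance; for a next step computed alike expect the barrier at ωB97M-V/def2-TZVP within 2.7 kcal/mol of its barrier at M06-2X/def2-TZVP plus the class's median: in the class itself that held for eight of ten or more of the steps. Taken as it is, this step's barrier at M06-2X/def2-TZVP misses the one at ωB97M-V/def2-TZVP by 1.2 kcal/mol; the sum with the median, 88.8 kcal/mol, is 1.0 kcal/mol off, within the allowance. The 60 steps counted include this step.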